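`Cl[c:6]1o[cH:9][cH:1][cH:2]1.O=C[CH:4]=[CH2:3]`

Two bonds have to be made, C6-C3 and C9-C4, and the bonds C2-C1, C6-C2, C1-C9 and C3-C4 have to change order, in the reaction `Cl[c:6]1o[cH:9][cH:1][cH:2]1.O=C[CH:4]=[CH2:3]>>O=C[C@@H:4]1[C@H:9]2O[C@:6](Cl)([CH:2]=[CH:1]2)[CH2:3]1`. As drawn, from left to right, this step is a Diels-Alder reaction.

One molecule is `Cl[c:6]1[cH:2][cH:1][cH:9]o1`, a furan: a five-membered ring of four carbons and one oxygen. The ring oxygen is bonded to C6 and C9, the two ends of the carbon run C6, C2, C1, C9. As drawn, C6-C2 and C1-C9 are the ring's double bonds, and C2-C1 is the single bond between them. Chlorine is on C6, while C9, C1 and C2 each carry one hydrogen. The other molecule is `[CH2:3]=[CH:4]C=O`, acrolein. Its carbon-carbon double bond is C3-C4: C3 is a methylene end with two hydrogens, and C4 carries one hydrogen and the formyl group. The formyl group's own carbon and oxygen have no bond on the list of changes.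

Now the changes. The new bond C6-C3 joins the chlorine-bearing carbon to the methylene end, and the new bond C9-C4 joins the other oxygen-bound ring carbon to the formyl-bearing carbon. C6-C2, C1-C9 and C3-C4 each drop to a single bond, and C2-C1 rises to a double bond. Nothing breaks outright.

New in `O=C[C@H:4]1[CH2:3][C@@:6]2(Cl)[CH:2]=[CH:1][C@@H:9]1O2` is a six-membered carbocycle of C3, C4, C9, C1, C2 and C6, bridged across C6 and C9 by the oxygen. C6 now bears chlorine, oxygen, C2 and C3, with no hydrogen. C9 bears hydrogen, oxygen, C1 and C4.

Both barriers are electronic energies in the gas phase, counted from the separated molecules, on geometries from B3LYP-D3(BJ)/def2-SVP. 0.0 kcal/mol: by so much this step's barrier moves from M06-2X/def2-TZVP, 17.6 kcal/mol, to ωB97M-V/def2-TZVP, 17.6 kcal/mol. Over 3,831 steps of the class, computed alike, that change has a median of +0.7 kcal/mol; its middle eight tenths run from -0.2 kcal/mol to +1.2 kcal/mol: this step lies inside that span. What to allow for on a next step of this class computed alike: 0.9 kcal/mol around the barrier at M06-2X/def2-TZVP with the class's median added, as in eight of ten or more of these steps. Tried on this step: 18.3 kcal/mol expected, 17.6 kcal/mol found at ωB97M-V/def2-TZVP: off by 0.7 kcal/mol, inside the allowance.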